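`n12[c:9](C=[O:4])[c:7]([n:3]c1sc(n2)Cc1ccc(cc1)Cl)-[c:2]1[cH:5]cc(Cl)c[c:1]1[Cl:6]`

The part that moves is the dichlorophenyl ring, which turns about the single bond C7-C2 against the five-membered ring of the fused pair. `n12[c:9](C=[O:4])[c:7]([n:3]c1sc(n2)Cc1ccc(cc1)Cl)-[c:2]1[cH:5]cc(Cl)c[c:1]1[Cl:6]` The fused pair also carries a formyl group on C9 and, on its sulfur-containing ring and away from the moving bond, a chlorobenzyl group. The motion is a biaryl-type turn through the plane. Next to the axis, N3 is bare, C9 bears an acyl carbon, C5 bears a hydrogen and C1 bears a chlorine. The neural network potential OrbMol v2 provided both energies and geometries.

The forecaster began from the flat arrangement in which the chlorine on C1 lay beside the bare nitrogen N3 and H5 lay beside C9, and took this as the easier flat form because the chlorine then avoided the formyl group. The open outer angles of the five-membered ring were judged to spread the neighbours apart and soften both contacts. The chlorine still met the lone pair of N3 at short range, and the forecaster counted this as the main cost of flattening. The formyl oxygen was placed pointing toward the aryl ring, where it could accept a weak contact from H5 and offset part of the crowding on that side. Conjugation between the rings, helped by the electron-poor formyl-bearing ring, was taken to favour flattening only modestly, and the chlorine was still thought to hold the minimum clearly twisted. The barrier was then reckoned as the repulsion at the chlorine side minus the regained conjugation and the weak hydrogen contact.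

Here is what the calculation found. At the saddle point C9 faces C5 and N3 faces C1. The torsion angle C9-C7-C2-C1 measures 180° in the transition state. At the saddle point the twist about C7-C2 comes to 0°; it is about 60° before the turn and about 60° after the turn. The guess of 48° for the twist at the start was about 12° too narrow. Now for the contacts on each edge of the dichlorophenyl ring. Where C9 passes C5, O4···H5 closes to 1.95 Å at the saddle point. Where N3 passes C1, the nearest approach is N3···Cl6 at 2.87 Å. A second flat form, C9 beside C1, was left out. Before the turn the angle C7-C2-C1 is 122°, at the transition state 125°, after the turn 122°. The potential aims to copy ωB97M-V in def2-TZVPD. At the transition state C7-C2 stands at 1.48 Å; it is 1.47 Å before the turn and 1.47 Å after the turn. Gas-phase electronic energy is meant, counted from the first minimum. The turn requires a climb of 5.0 kcal/mol to the saddle point. The barrier belongs to a single initial conformer. The end minus the start comes to 0.2 kcal/mol, and the two count as level. The guess for the barrier, 4.0 kcal/mol, was 1.0 kcal/mol too low.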